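`CS(=O)(=O)[N:3]=[N+:4]=[N-:5].N#CC[CH:6]=[CH2:1]`

Let us draw the ring of five atoms in which the bonds change: N3, N4 and N5 from the azide, C6 and C1 from the alkene. Here is the whole step as drawn: `CS(=O)(=O)[N:3]=[N+:4]=[N-:5].N#CC[CH:6]=[CH2:1]>>CS(=O)(=O)[N:3]1[N:4]=[N:5][CH2:1][C@H:6]1CC#N`. The step drawn here, read from left to right, is a 1,3-dipolar cycloaddition of an azide to an alkene. On the left, N3 carries the methanesulfonyl group and stands at one end of the azide chain, with N5 at the other. C6 carries the cyanomethyl arm, and C1 is the methylene end of the alkene. Two bonds form, N3-C6 and N5-C1, and the five atoms close into the ring of the product. C6-C1 drops to a single bond. N3-N4 drops to a single bond as well.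

So we have one saddle point on the board, and we want to say how high it is. From which zero do we count? What happens to the number when we keep the geometries and change the method? What happens to it when we change the medium?

We need a convention on the board before any energy. Here the level is ωB97M-V/def2-TZVP//B3LYP-D3(BJ)/def2-SVP in the gas phase, energies are told in electronic energy and a barrier is measured from the separated molecules, save where something else is named. The climb to the saddle point comes out as a 19.7 kcal/mol barrier above the separated molecules, in electronic energy at ωB97M-V/def2-TZVP//B3LYP-D3(BJ)/def2-SVP in the gas phase.

Now the starting point. The reactant end of the path is a minimum of its own, where the two molecules already lie side by side. The same saddle point also carries a 24.3 kcal/mol barrier above the complex of the two partners, in electronic energy at ωB97M-V/def2-TZVP//B3LYP-D3(BJ)/def2-SVP in the gas phase. How far apart do the two zeros lie? Counted from the complex of the two partners the barrier in electronic energy at B3LYP-D3(BJ)/def2-SVP in the gas phase is 8.0 kcal/mol higher than counted from the separated molecules. Keep basis-set superposition in mind: with a double-zeta basis, partners that sit close use each other's basis functions, so the complex and the saddle point both come out a few kcal/mol too low relative to the separated molecules.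

Now we hold the geometries still and change the method. On the geometries optimised at B3LYP-D3(BJ)/def2-SVP, the saddle point's and those of the minima on both sides, the barrier in electronic energy above the separated molecules in the gas phase comes to 11.7 kcal/mol at B3LYP-D3(BJ)/def2-SVP, 10.7 kcal/mol at B3LYP-D3(BJ)/6-31G(d), 16.7 kcal/mol at B3LYP-D3(BJ)/def2-TZVP, 16.3 kcal/mol at PBE0-D3(BJ)/def2-TZVP and 19.7 kcal/mol at ωB97M-V/def2-TZVP. Let us write these as shifts, one at a time. We keep the functional and change the basis set: with B3LYP-D3(BJ)/def2-SVP as the reference, B3LYP-D3(BJ)/6-31G(d)//B3LYP-D3(BJ)/def2-SVP moves the barrier, counted from the separated molecules, by no more than 1.0 kcal/mol, in electronic energy in the gas phase: the two values count as about the same. The same functional with the other basis set brings us to the next line on the board: with B3LYP-D3(BJ)/def2-SVP as the reference, B3LYP-D3(BJ)/def2-TZVP//B3LYP-D3(BJ)/def2-SVP gives a barrier, counted from the separated molecules, that is 5.0 kcal/mol higher, in electronic energy in the gas phase. Now the functional changes too: with B3LYP-D3(BJ)/def2-SVP as the reference, PBE0-D3(BJ)/def2-TZVP//B3LYP-D3(BJ)/def2-SVP gives a barrier, counted from the separated molecules, that is 4.6 kcal/mol higher, in electronic energy in the gas phase.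

One question on the board remains open. To begin with, the barrier, counted from the separated molecules, rises by 1.6 kcal/mol on the way from the gas phase into a conductor-like polarizable continuum model of acetonitrile, at B3LYP-D3(BJ)/def2-SVP, in electronic energy. With the other model, the barrier, counted from the separated molecules, moves by 0.0 kcal/mol on the way from the gas phase into the SMD (solvation model based on density) continuum model of acetonitrile, at B3LYP-D3(BJ)/def2-SVP, in electronic energy: the two values count as about the same. We turn to the second solvent: the barrier, counted from the separated molecules, moves by 0.8 kcal/mol on the way from the gas phase into a conductor-like polarizable continuum model of toluene, at B3LYP-D3(BJ)/def2-SVP, in electronic energy: the two values count as about the same. Its other model closes the column: the barrier, counted from the separated molecules, moves by 0.4 kcal/mol on the way from the gas phase into the SMD (solvation model based on density) continuum model of toluene, at B3LYP-D3(BJ)/def2-SVP, in electronic energy: the two values count as about the same.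

Where does the step lead? The step has a reaction energy that comes to -25.8 kcal/mol between the minima at the two ends of the path, in electronic energy at ωB97M-V/def2-TZVP//B3LYP-D3(BJ)/def2-SVP in the gas phase. It also has a reaction energy that comes to -21.5 kcal/mol between the minima at the two ends of the path, in electronic energy at B3LYP-D3(BJ)/def2-SVP in the gas phase.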